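Which groups sit at the reacting atoms? The reactant `COC[C@@H:6]([CH3:2])[O:7][C:1](SC)=[S:5]` has a secondary carbon, C6, that bears a hydrogen, a methoxymethyl group, the methyl carbon C2 and the oxygen O7. O7 links C6 to C1, and C1 carries the doubly bound sulfur S5 and a methylsulfanyl group. C2 holds three hydrogens, and H2 is the one among them that moves. C6 is a stereocentre as drawn.

What does this molecule give? The reaction as drawn is `COC[C@@H:6]([CH3:2])[O:7][C:1](SC)=[S:5]>>COC[CH:6]=[CH2:2].CS[C:1](=[O:7])[SH:5]`. As drawn, from left to right, this step is a Chugaev elimination.

Which atoms take part? They fall into two sets, plus the hydrogen H2. C2 and C6 are neighbours in the carbon skeleton, and O7, C1 and S5 form a chain in the thiocarbonyl group. The bond C6-O7 joins the two sets. The methoxymethyl group on C6 and the methylsulfanyl group on C1 stand beside the reacting atoms, and no bond within either group changes.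

Which bonds are lost and which is made? Two bonds break: H2-C2 and C6-O7. One bond forms: H2-S5, which ties the hydrogen from the methyl carbon to the thiocarbonyl sulfur.

What becomes of the bonds that remain? C2-C6 rises to a double bond. O7-C1 rises to a double bond, and C1-S5 drops to a single bond. In the alkene, C2 is now a terminal methylene, and C6 bears one hydrogen and the methoxymethyl group, with no stereocentre left. In the second product, C1 bears the carbonyl oxygen O7, the methylsulfanyl group and S5, and S5 bears the former H2.

How are the reacting atoms arranged at the saddle point? There they form a ring of six atoms: C2, H2, S5, C1, O7 and C6.

Both barriers count from the reactant at its lowest located minimum, at B3LYP-D3(BJ)/def2-SVP, with geometries and harmonic frequencies of that level, as an ideal gas at 298.15 K and 1 atm; in this class one molecule passes through the saddle point. Added here are the changes in zero-point energy and thermal enthalpy and the entropy term, which is minus the temperature times the change in entropy. This reaction's barrier: 39.9 kcal/mol in electronic energy, 35.2 kcal/mol in free energy; the correction is -4.7 kcal/mol. The entropy term alone comes to -0.4 kcal/mol: a single molecule keeps its translation and nearly all its rotation on the way to the saddle point. 109 reactions of the class are counted: their median correction is -4.8 kcal/mol, and four of five run from -5.9 kcal/mol to -3.2 kcal/mol; here it lies inside that range. For a further reaction of the class: its electronic barrier less 4.8 kcal/mol, margin 1.6 kcal/mol: enough in at least four of five counted reactions. Here: 39.9 kcal/mol less 4.8 kcal/mol leaves 35.1 kcal/mol, against 35.2 kcal/mol computed: 0.1 kcal/mol apart, inside the margin.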